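Let us put `C[N:3](C)[CH:5](C)[C-:8]=[NH2+:9]` on the board and next to it `C[N:3](C)/[C:8]([NH2:9])=[CH:5]/C`. To the forecaster, the first thought was that the dimethylamino group would walk from one carbon to its neighbour. The forecaster pictured the reactant as a carbene at C8 whose empty orbital should already be partly filled by the lone pair of N9. The forecaster reasoned that such a carbene would be sluggish toward rearrangement, since the migrating nitrogen would have to attack that same orbital. The forecaster argued that the large driving force should keep the transition state from being late, and it reasoned that disrupting the donation from N9 and prying N3 off a saturated carbon would keep the climb above that of an unstabilised carbene. The forecaster pictured N3 bridging the two carbons, and it thought that both nitrogen-carbon distances should be stretched beyond single bonds, with the forming one expected to be slightly the longer. Such a bridge would be nearly symmetric, and the forecaster judged the transition state central.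

Now we read the drawing ourselves. N3-C8 forms, N3-C5 breaks, and the reacting atoms N3, C5 and C8 make a ring of three atoms at the saddle point. The methyl group and the hydrogen stay on C5, and the amino nitrogen N9 stays on C8.

We go to the geometry of the optimised saddle point, starting with the new bond, and find N3-C8 measuring 1.57 Å at the transition state. On this distance, the forecast of 1.95 Å for N3-C8 was 0.38 Å too long. For scale, the path ends with N3-C8 measuring 1.41 Å at the product end of the path. The other leg of the ring starts with N3-C5 measuring 1.47 Å at the reactant end of the path, and at the saddle point we have N3-C5 measuring 1.85 Å at the transition state. The forecast of 1.90 Å for N3-C5 was 0.05 Å too long, which counts as a hit.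

How high does the molecule have to climb to reach this ring? A word on conventions: what follows is electronic energy at ωB97M-V/def2-TZVP on geometries from B3LYP-D3(BJ)/def2-SVP in the gas phase wherever nothing else is named, with each barrier counted from the minimum at the reactant end of the path. The calculation gives a 42.0 kcal/mol barrier in electronic energy above the minimum at the reactant end of the path at ωB97M-V/def2-TZVP//B3LYP-D3(BJ)/def2-SVP in the gas phase. As for the height, the blind forecast of 27.0 kcal/mol for the barrier in electronic energy above the minimum at the reactant end of the path at ωB97M-V/def2-TZVP//B3LYP-D3(BJ)/def2-SVP in the gas phase was 15.0 kcal/mol too low. Beyond the saddle point the books close with a -39.5 kcal/mol reaction energy in electronic energy between the minima at the two ends of the path at ωB97M-V/def2-TZVP//B3LYP-D3(BJ)/def2-SVP in the gas phase.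

What remains is where on the path the saddle point lies, and for that we turn to bond orders; charges are IAO charges and bond orders are Wiberg bond orders in the IAO basis, at B3LYP-D3(BJ)/def2-SVP. In the three-atom ring, N3-C8 has covered 72% of the way to its product bond order at the transition state, while N3-C5 has covered 48% of the way to its product bond order. Over the pair, the two forming and breaking bonds have made 60% of their change in bond order on average. The motion across the top has a single imaginary frequency of 611i cm-1, and of the stretching of the two forming and breaking bonds in the imaginary mode, N3-C5 makes up 92%. Concerning the position, the blind forecast that the transition state would be central does not hold: this is a late transition state.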